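`C[C:7](=[CH2:1])[C:6](C)=[O:9].C1C[CH:4]=[CH:3]O1`

C1-C3 and O9-C4 are the two bonds to be made in `C[C:7](=[CH2:1])[C:6](C)=[O:9].C1C[CH:4]=[CH:3]O1>>C[C:7]1=[C:6](C)[O:9][C@H:4]2CCO[C@H:3]2[CH2:1]1`. The step drawn here, read from left to right, is a hetero-Diels-Alder reaction of a heterodiene with an alkene. The heterodiene is an open-chain enone whose reacting chain runs O9, C6, C7, C1: O9 is the carbonyl oxygen on C6, C6 also bears a methyl group, C7 bears a second methyl group, and C1 is a terminal methylene. The alkene is a five-membered cyclic enol ether with its double bond between C3 and C4; C3 bears the ring oxygen and one hydrogen, and C4 bears a ring methylene and one hydrogen. C1-C7, C6-O9 and C3-C4 each drop to a single bond, and C7-C6 rises to a double bond. At the saddle point the reacting atoms form a ring of six atoms, and the arrangement is exo: the rest of the ring that holds C3 and C4 points away from C7 and C6. The product has a new six-membered ring containing O9, fused to the five-membered ring along C3-C4. C3 now bears C1 in addition to the ring oxygen, and C4 bears O9 in addition to the ring methylene. In this class two molecules meet at the saddle point; its barriers here are measured from the separated molecules, at B3LYP-D3(BJ)/def2-SVP, on that level's own geometries and harmonic frequencies, each gas ideal at 1 atm, 298.15 K. To the electronic barrier are added the changes in zero-point energy and thermal enthalpy and the entropy term, which is minus the temperature times the change in entropy. This step has an electronic barrier of 21.4 kcal/mol; in free energy it stands at 35.9 kcal/mol: a correction of +14.5 kcal/mol. +14.0 kcal/mol is the entropy term by itself: where two molecules moved and turned freely, one unit does so at the saddle point, and the rest has become vibration. Among 153 steps of this class the correction runs from +13.8 kcal/mol to +15.5 kcal/mol in four cases of five, with +14.6 kcal/mol as its median; the step told here lies inside that range. For a further step of the class: its electronic barrier plus 14.6 kcal/mol, margin 0.9 kcal/mol: enough in at least four of five counted steps. Applied here the rule yields 36.0 kcal/mol, the calculation 35.9 kcal/mol; that leaves 0.1 kcal/mol, which is inside the margin. On the same geometries the more reliable ωB97M-V/def2-TZVP gives this step an electronic barrier of 29.2 kcal/mol.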